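On seeing `C=[c:3]1[c:6](=O)/[c:8]1=[C:2](\C)O` and `C=[C:3]1[C:8](=[C:6]=O)[C:2]1(C)O` side by side, the forecaster pictured the three-membered ring walking along the carbon skeleton in a single motion. The drawn structures allow that reading. In the reactant the ring is made of C3, C6 and C8; C3 bears an exocyclic methylene group, C6 bears the carbonyl oxygen, and C8 is joined to C2, the carbon outside the ring that carries a methyl group and a hydroxyl group. In the product the ring is made of C3, C2 and C8, and C6 stands outside it as the middle carbon of a ketene attached to C8. Two bonds must therefore change as drawn: C2-C3 forms, and C6-C3 breaks. The four reacting atoms C2, C3, C6 and C8 make up a ring of four atoms at the transition state.

The forecaster reasoned that C2 would swing toward C3, mistaking C2 for the nucleophilic end of the enol unit, which is in fact C8. On that mistaken premise it reasoned that the hydroxyl group should help this approach, and it added that the methylene group on C3 should let C3 share the developing allylic character. The forecaster thought that the cost of opening a ring bond would be paid back by the forming bond and by the relief of an uncomfortable reactant, so that the barrier should stay moderate. For the geometry, the forecaster assumed that a shift of this kind would pass through a fairly symmetric arrangement. Both changing bonds were expected to be stretched beyond normal single-bond length at that point, with making and breaking in balance. From this balance the forecaster concluded that the transition state would be central.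

The geometry comes before any energy. The located saddle point has a single imaginary frequency of 280i cm-1, and the forming bond is the natural place to begin. For this contact the calculation gives C2-C3 at 1.70 Å at the transition state, against C2-C3 at 1.47 Å at the product end of the path. On this length: the blind forecast of 2.05 Å for C2-C3 at the transition state was 0.35 Å too long. The imaginary mode can be questioned on the same bond, and there C2-C3 makes up 85% of the stretching of the two forming and breaking bonds in the imaginary mode.

The bond that has to open is the other ring bond of C3. Here the calculation gives C6-C3 at 1.46 Å at the reactant end of the path and C6-C3 at 1.51 Å at the transition state. On this length: the forecast of 1.95 Å for C6-C3 was 0.44 Å too long.

Next comes the height of the saddle point. A convention is needed for that: unless something else is named, an energy here is an electronic energy at B3LYP-D3(BJ)/def2-SVP in the gas phase, and a barrier is counted from the minimum at the reactant end of the path. The calculation gives a barrier of 42.2 kcal/mol in electronic energy above the minimum at the reactant end of the path at B3LYP-D3(BJ)/def2-SVP in the gas phase. On the barrier: the blind forecast of 23.0 kcal/mol for the barrier in electronic energy above the minimum at the reactant end of the path at B3LYP-D3(BJ)/def2-SVP in the gas phase was 19.2 kcal/mol too low. The two minima joined by the path are separated by a 0.1 kcal/mol reaction energy in electronic energy between the minima at the two ends of the path at B3LYP-D3(BJ)/def2-SVP in the gas phase.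

What remains is the question of where on the way from reactant to product the saddle point lies, and lengths alone do not answer it. Bond orders serve for this purpose; the charges are IAO charges and the bond orders are of Wiberg's kind, in the IAO basis. For the new ring bond the analysis gives a C2-C3 bond order of 0.61 at the transition state, and C2-C3 has covered 62% of the way to its product bond order. For the old ring bond it gives a C6-C3 bond order of 0.84, and C6-C3 has covered 15% of the way to its product bond order. Making is thus ahead of breaking, and not in balance with it as the forecaster had guessed. As for the sequence, along the path C6-C3 lags behind C2-C3, and along the path the bonds change in one stage. Averaged over both bonds, the two forming and breaking bonds have made 39% of their change in bond order on average at the transition state. On the position of the saddle point: the blind forecast that the transition state would be central does not hold: this is an early transition state.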